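What has to be known before any energy is what sits where. The reaction as drawn is `C/[N:5]=[CH:4]\N.C[C:8](C)([CH:2]=O)[CH3:3]>>C[C:8](C)=[CH2:3].C[N:5]([CH:2]=O)[CH2:4]N`. In the aldehyde `C[C:8](C)([CH3:3])[CH:2]=O`, the formyl carbon C2 hangs on the quaternary carbon C8, which also carries two methyl groups and the methyl carbon C3, and C3 holds the hydrogen H3. In the other molecule, `C/[N:5]=[CH:4]\N`, C4 bears an amino group and one hydrogen and is double-bonded to N5, which bears a methyl group.

Which bonds must change? C2-N5 forms and H3-C4 forms, and C3-H3 breaks and C8-C2 breaks. C8-C3 rises to a double bond, and C4-N5 drops to a single bond. The products are `[CH2:3]=[C:8](C)C` and `C[N:5]([CH:2]=O)[CH2:4]N`, with the formyl group now on N5 and the former H3 on C4. At the saddle point these reacting atoms form a ring of six atoms.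

The saddle point and the minima on both sides were optimised at B3LYP-D3(BJ)/def2-SVP, and every other level here is a single point on those geometries. A sceptic then asks three things. How high is the barrier at each level, what is the reaction energy at each, and how far does each single point stand from the geometry's own level? Energies are given in electronic energy at B3LYP-D3(BJ)/def2-SVP in the gas phase, unless something else is named, and a barrier is counted from the separated molecules.

Begin at the geometry's own level, where the calculation finds a barrier of 40.7 kcal/mol in electronic energy above the separated molecules at B3LYP-D3(BJ)/def2-SVP in the gas phase. The next level to ask about carries the same name, shorn of its suffix. The single point there yields a barrier of 49.2 kcal/mol in electronic energy above the separated molecules at B3LYP/def2-SVP//B3LYP-D3(BJ)/def2-SVP in the gas phase. The third name brings another functional and another basis set, so what does it give? That single point comes to a barrier of 56.0 kcal/mol in electronic energy above the separated molecules at ωB97M-V/def2-TZVP//B3LYP-D3(BJ)/def2-SVP in the gas phase.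

Now the two ends of the step: what lies between the two sides once the molecules stand apart? The geometry's own level has a -4.3 kcal/mol reaction energy in electronic energy between the separate, relaxed molecules of the two sides at B3LYP-D3(BJ)/def2-SVP in the gas phase. The second name has a -5.3 kcal/mol reaction energy in electronic energy between the separate, relaxed molecules of the two sides at B3LYP/def2-SVP//B3LYP-D3(BJ)/def2-SVP in the gas phase. The third name has a -1.6 kcal/mol reaction energy in electronic energy between the separate, relaxed molecules of the two sides at ωB97M-V/def2-TZVP//B3LYP-D3(BJ)/def2-SVP in the gas phase.

How far, then, does each single point stand from the geometry's own level for the barrier? Taking the levels in the same order, in electronic energy in the gas phase, the change from B3LYP-D3(BJ)/def2-SVP to B3LYP/def2-SVP//B3LYP-D3(BJ)/def2-SVP raises the barrier, counted from the separated molecules, by 8.6 kcal/mol. For the third name, in electronic energy in the gas phase, the change from B3LYP-D3(BJ)/def2-SVP to ωB97M-V/def2-TZVP//B3LYP-D3(BJ)/def2-SVP raises the barrier, counted from the separated molecules, by 15.4 kcal/mol.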